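On seeing the two structures, the forecaster thought of a ring closure in which the carbon, nitrogen and oxygen of one molecule would add across the carbon-carbon double bond of the other. The molecules are `N#C[C:2]#[N+:9][O-:1]` and `N#C/[CH:7]=[CH:4]/Cl`, and the product is `N#C[C:2]1=[N:9][O:1][C@H:4](Cl)[C@H:7]1C#N`, whose ring counts five atoms as drawn. As to names, partner A is `N#C[C:2]#[N+:9][O-:1]`, which bears O1, C2 and N9, and partner B is `N#C/[CH:7]=[CH:4]/Cl`, which bears C4 and C7. In the drawn structures C2-C7 forms and O1-C4 forms, and no bond is marked as breaking.

The forecaster reasoned that a step in which no bond breaks outright should release energy. It reasoned that the transition state should therefore lie on the reactant side of the coordinate. On the height of the barrier, the forecaster argued that the cyano group on C2 would leave the three-atom component depleted of electrons and would bring its empty orbitals down. The forecaster thought that the cyano group on C7 and the chlorine on C4 would deplete the alkene as well, so that the pairing would be imperfectly matched. It reasoned that the polarizable three-atom unit and a weak pi bond in the alkene should nonetheless keep the climb in check. On the two new contacts, the forecaster argued that the carbon end of the three-atom unit would be the more reactive end and would reach the alkene ahead of the oxygen. It expected the cyano-bearing alkene carbon to receive that carbon and the chlorine-bearing carbon to receive the oxygen. The carbon-carbon distance should then be the shorter of the two at the saddle point, and both distances were expected to remain long.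

The calculation locates a saddle point in which the reacting atoms form a ring of five atoms, with a single imaginary frequency of 448i cm-1, and the path runs in one stage. The geometry comes before any energy. The optimised saddle point has C2-C7 measuring 2.17 Å at the transition state. The forecast of 2.16 Å for C2-C7 is 0.01 Å shorter than the calculated value and counts as a hit. For reference, the same contact appears as C2-C7 measuring 1.53 Å at the product end of the path. The carbon-oxygen contact is the second length to examine, and the optimised structure shows O1-C4 measuring 2.27 Å at the transition state. On this distance, the forecast of 2.34 Å for O1-C4 is 0.07 Å longer than the calculated value and counts as a hit. The ring of the product has O1-C4 measuring 1.42 Å at the product end of the path.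

The cost of reaching this geometry needs a convention: barriers are counted from the separated molecules; unless something else is named they are given in electronic energy, in the gas phase, at ωB97M-V/def2-TZVP//B3LYP-D3(BJ)/def2-SVP. One way to look at the climb is to separate what it costs to deform each molecule from what the deformed molecules recover on meeting. For the deformation, the electronic distortion energy of partner A at B3LYP-D3(BJ)/def2-SVP in the gas phase, 22.3 kcal/mol, is larger than that of partner B, 5.7 kcal/mol. Against this stands an electronic interaction energy of -14.4 kcal/mol between the two distorted partners at the transition state at B3LYP-D3(BJ)/def2-SVP in the gas phase. The frontier orbitals give a further view of the pairing, in which the gap from the HOMO of partner B to the LUMO of partner A at B3LYP-D3(BJ)/def2-SVP, 5.4 eV, is smaller than the gap from the HOMO of partner A to the LUMO of partner B at B3LYP-D3(BJ)/def2-SVP, 6.4 eV. How the result depends on the functional and the basis set is a matter that a review of a single case has to state plainly: with the saddle point and the minima on both sides kept as optimised at B3LYP-D3(BJ)/def2-SVP, the barrier in electronic energy above the separated molecules in the gas phase comes to 13.5 kcal/mol at B3LYP-D3(BJ)/def2-SVP, 15.3 kcal/mol at B3LYP-D3(BJ)/def2-TZVP, 16.3 kcal/mol at M06-2X/6-31G(d), 19.9 kcal/mol at M06-2X/def2-TZVP and 16.2 kcal/mol at ωB97M-V/def2-TZVP. The reference value for the climb is a barrier in electronic energy above the separated molecules at ωB97M-V/def2-TZVP//B3LYP-D3(BJ)/def2-SVP in the gas phase that comes to 16.2 kcal/mol. The blind forecast of 11.0 kcal/mol for the barrier in electronic energy above the separated molecules at ωB97M-V/def2-TZVP//B3LYP-D3(BJ)/def2-SVP in the gas phase lies 5.2 kcal/mol under the calculated value. The whole step has a reaction energy in electronic energy between the separate, relaxed molecules of the two sides at ωB97M-V/def2-TZVP//B3LYP-D3(BJ)/def2-SVP in the gas phase that comes to -45.1 kcal/mol.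

What remains is the position of the saddle point along the change in bonding, and here bond orders are Wiberg bond orders in the IAO basis, at B3LYP-D3(BJ)/def2-SVP. In these terms C2-C7 has covered 33% of the way to its product bond order at the transition state, and O1-C4 has covered 25% of the way to its product bond order. On average the two forming bonds stand at 29% of their change in bond order. As for where that places the saddle point, the blind forecast that the transition state would be early holds: the transition state is early.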